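We stand at the reactant end of the path, where every bond is as drawn on the left of the board, and we write the whole step out: `CCC(=O)c1ccc([C:9]2=[CH:5][C:1](=[O:3])[C:10](=[O:4])[O:2]2)cc1>>CCC(=O)c1ccc([C:9]([CH:5]=[C:1]=[O:3])=[O:2])cc1.[C-:10]#[O+:4]`. As drawn, from left to right, this step is a loss of carbon monoxide from a furan-2,3-dione to an alpha-oxoketene.

Let us read the left side atom by atom. The drawn ring on the left has five members. Going round it, we meet O2, C9, C5, C1, C10 and then O2 again. C9 and C5 share the double bond of that ring, and C5 carries its one hydrogen. C1 bears O3 as a carbonyl oxygen, C10 bears O4 in the same way, and these two carbonyl carbons are bonded to each other. C9 holds the benzene ring, whose para position bears a propanoyl group, and that group carries no label.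

Now the right side. C10 and O4 stand alone as carbon monoxide, while C9, C5, C1, O2 and O3 remain in an open chain. Two bonds break: O2-C10 and C10-C1. In the drawing, O2-C9 rises to a double bond, C1-C5 rises to a double bond, C10-O4 rises to a triple bond, and C5-C9 drops to a single bond.

Two conventions go on the board next. For all that comes, barriers are counted from the minimum at the reactant end of the path; unless something else is named they are given in electronic energy, in the gas phase, at B3LYP-D3(BJ)/def2-SVP. The bond orders are of Wiberg's kind, in the IAO basis.

We now watch C10, with its bonds to O2 and C1: at 2% of the stretch of the path in which the bonds change the electronic energy at B3LYP-D3(BJ)/def2-SVP in the gas phase is 5.8 kcal/mol above the minimum at the reactant end of the path, with O2-C10 at 1.48 Å (bond order 0.87), C10-C1 at 1.62 Å (0.84).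

Do O2-C10 and C10-C1 change together or one after the other? Along the path O2-C10 changes before C10-C1. Where along the stretch does each of them reach the middle of its change? O2-C10 is half changed at 26% of the stretch of the path in which the bonds change, and C10-C1 is half changed at 43% of that stretch. The path has a single stage.

Where does the transition state lie? The transition state lies at 49% of the stretch of the path in which the bonds change. Which of the two bonds has come further there? At the transition state, O2-C10 is further along than C10-C1. How high is that point? The climb comes out as a 28.2 kcal/mol barrier in electronic energy above the minimum at the reactant end of the path at B3LYP-D3(BJ)/def2-SVP in the gas phase. Beside it stands a 28.0 kcal/mol barrier in electronic energy above the minimum at the reactant end of the path at ωB97M-V/def2-TZVP//B3LYP-D3(BJ)/def2-SVP in the gas phase. How far have the bond changes come overall at this saddle point? Judged by how far the bond changes have come at the transition state, 67% on average (under 40% early, over 60% late), the transition state is late; the per cent of the stretch says where it lies on the way, which is another measure.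

We return to C10 and its bonds to O2 and C1, now on the other side of the pass: at 98% of the stretch of the path in which the bonds change the electronic energy at B3LYP-D3(BJ)/def2-SVP in the gas phase is 23.2 kcal/mol above the minimum at the reactant end of the path, with O2-C10 at 2.47 Å (bond order 0.07), C10-C1 at 2.69 Å (0.05). The point at 98% of that stretch is not the path's end: its energy stands 4.3 kcal/mol above the minimum at the product end of the path. The calculation gives a reaction energy of 18.9 kcal/mol in electronic energy between the minima at the two ends of the path at B3LYP-D3(BJ)/def2-SVP in the gas phase.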